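Look at what sits on the reacting atoms in `CO[C:7]([CH:2]=[CH2:6])=[CH2:5].CC[C:3]#[C:8]C(=O)OC>>CC[C:3]1=[C:8](C(=O)OC)[CH2:6][CH:2]=[C:7](OC)[CH2:5]1`. The methoxy group sits on C7, and C5 and C6 are the methylene ends of the diene. On the other partner, the ethyl group sits on C3 and the ester group on C8, with a triple bond between these carbons. Which bonds must change? Two new bonds, C6-C8 and C5-C3, form and close a six-membered ring. C2-C7 rises to a double bond, while C6-C2 and C7-C5 each drop to a single bond. A double bond stays between C3 and C8 in the ring.

The step drawn here, read from left to right, is a Diels-Alder reaction with an alkyne as the dienophile.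

Turning an acyl group about its bond to the alkyne carbon can give more than one saddle point, and only one of them is given here, so its barrier is not shown to be the lowest; in a check of twelve reactions of ester and ketone alkynes (b3lyp-d3bj with def2-svp, three starts each, one group turned) two or three were found, the next about as high as the lowest on ten.

What would you expect from the drawing alone? The forecaster reasoned from a plain diene adding to a plain alkyne. It expected the methoxy group and the ester group to lower that barrier through a smaller frontier-orbital gap. It expected the stiffness of the alkyne and the ethyl group on C3 to add part of that back. The forecaster reasoned that the reaction energy would rest on new carbon-carbon sigma bonds paid for with pi bonds. It expected the release of the high-energy triple bond to carry the step strongly downhill, and it assumed that the conjugation lost in the diene and the conjugation gained at the ester would roughly cancel.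

So how high is the barrier? What follows is electronic energy at ωB97M-V/def2-TZVP on geometries from B3LYP-D3(BJ)/def2-SVP in the gas phase, with each barrier counted from the separated molecules, wherever nothing else is named. The calculation gives a 22.0 kcal/mol barrier at ωB97M-V/def2-TZVP//B3LYP-D3(BJ)/def2-SVP in the gas phase, in electronic energy, above the separated molecules. The blind forecast of 19.0 kcal/mol for the barrier in electronic energy above the separated molecules at ωB97M-V/def2-TZVP//B3LYP-D3(BJ)/def2-SVP in the gas phase was 3.0 kcal/mol too low.

That is one number for this saddle point, and you can quote others. With zero-point energy included, you have a 22.9 kcal/mol barrier at ωB97M-V/def2-TZVP//B3LYP-D3(BJ)/def2-SVP in the gas phase, in electronic energy with zero-point energy, above the separated molecules. Enthalpy brings a 22.4 kcal/mol barrier at ωB97M-V/def2-TZVP//B3LYP-D3(BJ)/def2-SVP in the gas phase, in enthalpy, above the separated molecules. What is the free energy of activation? It is the climb from the starting molecules to the saddle point, the quantity on which a rate constant depends. Here you read a 37.0 kcal/mol barrier at ωB97M-V/def2-TZVP//B3LYP-D3(BJ)/def2-SVP in the gas phase, in free energy (harmonic, 1 atm), above the separated molecules. Treat the low modes after Grimme and you have a 37.3 kcal/mol barrier at ωB97M-V/def2-TZVP//B3LYP-D3(BJ)/def2-SVP in the gas phase, in free energy (low modes after Grimme, 1 atm), above the separated molecules. Now change the standard state, and the harmonic treatment gives a 35.1 kcal/mol barrier at ωB97M-V/def2-TZVP//B3LYP-D3(BJ)/def2-SVP in the gas phase, in free energy (harmonic, 1 M), above the separated molecules. The treatment after Grimme gives a 35.4 kcal/mol barrier at ωB97M-V/def2-TZVP//B3LYP-D3(BJ)/def2-SVP in the gas phase, in free energy (low modes after Grimme, 1 M), above the separated molecules.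

Now keep the structures and change the method. Keeping the structures of the saddle point and of the minima on both sides as B3LYP-D3(BJ)/def2-SVP gave them, the barrier in electronic energy above the separated molecules in the gas phase is 15.8 kcal/mol at B3LYP-D3(BJ)/def2-SVP, 24.1 kcal/mol at B3LYP/6-31G(d), 14.4 kcal/mol at B3LYP-D3(BJ)/6-31G(d), 22.7 kcal/mol at ωB97X-D/def2-TZVP and 22.0 kcal/mol at ωB97M-V/def2-TZVP. How far does each method move from the level that supplied the geometries? From B3LYP-D3(BJ)/def2-SVP to B3LYP/6-31G(d)//B3LYP-D3(BJ)/def2-SVP the barrier, counted from the separated molecules, rises by 8.3 kcal/mol; both barriers are in electronic energy in the gas phase. Next, from B3LYP-D3(BJ)/def2-SVP to B3LYP-D3(BJ)/6-31G(d)//B3LYP-D3(BJ)/def2-SVP the barrier, counted from the separated molecules, falls by 1.4 kcal/mol; both barriers are in electronic energy in the gas phase. And from B3LYP-D3(BJ)/def2-SVP to ωB97X-D/def2-TZVP//B3LYP-D3(BJ)/def2-SVP the barrier, counted from the separated molecules, rises by 6.9 kcal/mol; both barriers are in electronic energy in the gas phase.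

Where does the step lead? It leads to a -65.3 kcal/mol reaction energy at ωB97M-V/def2-TZVP//B3LYP-D3(BJ)/def2-SVP in the gas phase, in electronic energy, between the separate, relaxed molecules of the two sides. The blind forecast of -52.0 kcal/mol for the reaction energy in electronic energy between the separate, relaxed molecules of the two sides at ωB97M-V/def2-TZVP//B3LYP-D3(BJ)/def2-SVP in the gas phase was 13.3 kcal/mol too high. The path has a -56.1 kcal/mol reaction energy at ωB97M-V/def2-TZVP//B3LYP-D3(BJ)/def2-SVP in the gas phase, in electronic energy, between the minima at the two ends of the path. The geometry's own level has a -56.7 kcal/mol reaction energy at B3LYP-D3(BJ)/def2-SVP in the gas phase, in electronic energy, between the minima at the two ends of the path.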